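How far along its path does the saddle point of the step below lie, and does that place go with the other steps of its class?

The groups at the reacting atoms can be read off the drawing: `Clc1ccccc1/[CH:6]=[CH:2]\[CH2:1][N:7]=[N+:5]=[N-:8]>>Clc1ccccc1[C@@H:6]([N:8]=[N+:5]=[N-:7])[CH:2]=[CH2:1]`. In the reactant, C1 is a methylene carbon, bonded to C2 and to N7 of the azide group. C2 bears one hydrogen and is double-bonded to C6. C6 bears one hydrogen and an aryl group, a benzene ring with a chlorine on the ring carbon next to the one bonded to C6. So the chlorophenyl group sits directly on the reacting carbon C6, the azide group sits on the reacting carbon C1, and C2 stands between them with hydrogen as its sole substituent. The azide group is a chain of three nitrogens: N7 is bonded to C1, N5 stands in the centre with a formal positive charge, and N8 is the free end with a formal negative charge.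

As drawn, from left to right, this step is a [3,3]-sigmatropic shift of an allylic azide (Winstein rearrangement).

Reading across the arrow, one bond forms and one breaks. N8-C6 forms: the free end of the azide group becomes the nitrogen bonded to carbon, and that carbon is the one bearing the aryl group. N7-C1 breaks: the nitrogen that held the methylene carbon becomes the free end, and it now carries the formal negative charge, while N5 stays central with its formal positive charge. The double bond of the carbon chain moves: C2-C6 drops to a single bond, and C1-C2 rises to a double bond. In the product, C1 is a methylene end and C1 with C2 makes up a vinyl group. C6 is a stereocentre, drawn with one configuration, and carries hydrogen, the chlorophenyl group, the vinyl group and the azide group. In the reactant the benzene ring is attached to a carbon of the double bond; in the product the double bond stands one carbon away from the ring. The chlorine and the ring are the same on both sides of the arrow. All these changes belong to the same step as drawn.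

Energies are electronic, at B3LYP-D3(BJ)/def2-SVP in the gas phase, counted from the minimum at the reactant end of the path; how far a bond has come means the share made of its change in Wiberg bond order between the path's two ends. The step has a barrier of 27.5 kcal/mol and a reaction energy of +3.4 kcal/mol. The saddle point in numbers: N8-C6 2.14 Å (bond order 0.33) and N7-C1 2.19 Å (bond order 0.31). 51%: so far, on the mean, the two forming and breaking bonds have come at the saddle point; over 72 steps of the class, computed alike, the median is 52%, and the middle eight tenths run from 49% to 54%: this step lies inside that span. These steps split at their median reaction energy, +3.5 kcal/mol: the less uphill half has its saddle points at a median of 50%, the other half at 54%: in this class the bonds have come less far at the saddle points of the less uphill steps; this step is of the less uphill half. Its class beside two others computed alike, in the order of their median reaction energies; each gives that median and the median of how far the bonds have come at the saddle points: a hydroboration of an alkyne by a free monomeric borane, boron and hydrogen adding to one side over four centres, 92 steps: -48.9 kcal/mol, 28%; a retro-Diels-Alder loss of dinitrogen from a 3,6-dihydropyridazine to a diene, 337 steps: -31.5 kcal/mol, 39%; this step's class, 72 steps: +3.5 kcal/mol, 52%. Over the steps of this step's class the bond in N8-C6's place is the further along at the saddle point in 0 of every 100, the one in N7-C1's place in 90; in 10 the two are level or no call can be made; in this step N7-C1 is the further along. On a next step of this step's class allow for 3 points to either side of the class's median: eight of ten or more of its steps lie within that; less far the less uphill that next step is.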